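Which bonds change in this step, and what margin do I keep on a further step of its class?

Start with the groups at the reacting atoms. In `C[n:5]1[n:6][n:1][c:8](-c2ccoc2)[n:3]1>>C[N-:5][N+:3]#[C:8]c1ccoc1.[N:6]#[N:1]`, a methyl group sits on N5 and a furan ring sits on C8, joined through a ring carbon that has no bond to the furan oxygen.

The step drawn here, read from left to right, is a loss of dinitrogen from a 2-substituted tetrazole to a nitrile imine.

On the left stands one molecule, with a five-membered ring of four nitrogens and one carbon, in the order N5, N6, N1, C8, N3. It carries no formal charges, and N6, N1 and N3 bear no substituent. On the right stand two molecules. One is dinitrogen, made of N6 and N1 and drawn with a triple bond. The other is an open chain: the methyl group, N5, N3, C8, the furan ring. In that chain N5 carries a formal negative charge, N3 a formal positive charge, and C8-N3 is drawn as a triple bond. Two bonds of the ring break, C8-N1 and N5-N6, and no new bond joins atoms that stood apart on the left. C8 is bonded on the right to N3 and the furan carbon alone, and N5 to N3 and the methyl carbon alone.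

All energies are electronic energies in the gas phase; the two levels differ in how the energy is computed, not in the structures: the geometries are those of B3LYP-D3(BJ)/def2-SVP; a reaction energy is the difference between the separate, relaxed molecules of the two sides.

For this step the calculation gives a reaction energy of 23.3 kcal/mol at B3LYP/def2-SVP and of 26.9 kcal/mol at B3LYP-D3(BJ)/def2-SVP: the reaction energy shifts by +3.6 kcal/mol.

Among the 274 steps counted for this class, shifts run from +2.9 kcal/mol to +4.3 kcal/mol in eight cases of ten, with a median of +3.6 kcal/mol; this step, one of those counted, lies inside that span.

On a further step of the class, the estimate of the reaction energy at B3LYP-D3(BJ)/def2-SVP is the value at B3LYP/def2-SVP plus 3.6 kcal/mol, allowing 0.7 kcal/mol, that span's farthest reach from its median; the margin tells how well the one level can stand in for the other in this class, not how accurate either is.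

Worked on this step, 23.3 kcal/mol plus 3.6 kcal/mol makes 26.9 kcal/mol: the value at B3LYP-D3(BJ)/def2-SVP, to the tenth.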